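In `COC[C:2]1=[CH:4][C:3](=O)[C@@H:1]1Cl` the chlorine sits on C1, a ring carbon that also carries one hydrogen. C1 is bonded to the carbonyl carbon C3 and to C2. C2 carries the methoxymethyl group and is double-bonded to C4, which holds one hydrogen and is bonded to C3. That makes a ring of four carbons with a ketone in it.

The step as drawn is `COC[C:2]1=[CH:4][C:3](=O)[C@@H:1]1Cl>>COC/[C:2]([CH:4]=[C:3]=O)=[CH:1]/Cl`. C3-C1 breaks. C3-C4 rises to a double bond, C2-C1 rises to a double bond, and C4-C2 drops to a single bond. The chlorine stays on C1 and the methoxymethyl group stays on C2. As drawn, from left to right, this step is an electrocyclic ring opening of a cyclobutenone to a vinylketene.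

The saddle point and the minima on both sides were optimised at B3LYP-D3(BJ)/def2-SVP, and every other level here is a single point on those geometries. Two plain questions come up for anyone planning to make this ring open. How high is the barrier, and how far apart do the two sides lie? And how much do those numbers differ from one level to another?

The level is B3LYP-D3(BJ)/def2-SVP in the gas phase and the energies are given in electronic energy, unless something else is named; a barrier is counted from the reactant at its lowest located minimum. Reaching the saddle point takes a barrier of 31.5 kcal/mol in electronic energy above the reactant at its lowest located minimum at B3LYP-D3(BJ)/def2-SVP in the gas phase. Between the two sides, the calculation finds a -8.2 kcal/mol reaction energy in electronic energy between the separate, relaxed molecules of the two sides at B3LYP-D3(BJ)/def2-SVP in the gas phase.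

The next level keeps the basis set of the geometry's own level and changes the functional. On those geometries the result is a barrier of 34.4 kcal/mol in electronic energy above the reactant at its lowest located minimum at PBE0-D3(BJ)/def2-SVP//B3LYP-D3(BJ)/def2-SVP in the gas phase. For the two sides, it gives a -3.9 kcal/mol reaction energy in electronic energy between the separate, relaxed molecules of the two sides at PBE0-D3(BJ)/def2-SVP//B3LYP-D3(BJ)/def2-SVP in the gas phase. Set against the starting level, in electronic energy in the gas phase, the change from B3LYP-D3(BJ)/def2-SVP to PBE0-D3(BJ)/def2-SVP//B3LYP-D3(BJ)/def2-SVP raises the barrier, counted from the reactant at its lowest located minimum, by 2.9 kcal/mol.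

Now comes a level with a different functional and a different basis set. On the same geometries it yields a barrier of 35.2 kcal/mol in electronic energy above the reactant at its lowest located minimum at M06-2X/6-31G(d)//B3LYP-D3(BJ)/def2-SVP in the gas phase. The two sides are separated by a -5.2 kcal/mol reaction energy in electronic energy between the separate, relaxed molecules of the two sides at M06-2X/6-31G(d)//B3LYP-D3(BJ)/def2-SVP in the gas phase. Against the starting level, in electronic energy in the gas phase, the change from B3LYP-D3(BJ)/def2-SVP to M06-2X/6-31G(d)//B3LYP-D3(BJ)/def2-SVP raises the barrier, counted from the reactant at its lowest located minimum, by 3.7 kcal/mol.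

The last level again brings its own functional and its own basis set. Here the saddle point stands at a barrier of 35.2 kcal/mol in electronic energy above the reactant at its lowest located minimum at ωB97X-D/def2-TZVP//B3LYP-D3(BJ)/def2-SVP in the gas phase. For the two sides, the computed result is a -4.2 kcal/mol reaction energy in electronic energy between the separate, relaxed molecules of the two sides at ωB97X-D/def2-TZVP//B3LYP-D3(BJ)/def2-SVP in the gas phase. Once more against the starting level, in electronic energy in the gas phase, the change from B3LYP-D3(BJ)/def2-SVP to ωB97X-D/def2-TZVP//B3LYP-D3(BJ)/def2-SVP raises the barrier, counted from the reactant at its lowest located minimum, by 3.7 kcal/mol.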